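`C[C:1](C)=[O+:9][O-:8].CC(C)CC[SH:4]`

Two methyl groups sit on C1 of the carbonyl oxide `C[C:1](C)=[O+:9][O-:8]`, and S4 of the thiol `CC(C)CC[SH:4]` carries H4 and a branched alkyl chain, whose branch point stands two methylene groups away from the sulfur atom. The product side is a single molecule, `CC(C)CC[S:4][C:1](C)(C)[O:9][OH:8]`. As drawn, from left to right, this step is an addition of the S-H bond of a single thiol molecule across a carbonyl oxide, computed in the gas phase.

On the reactant side, a double bond joins C1 to O9; O9 bears the formal positive charge and the terminal atom O8 the formal negative charge. The carbonyl oxide has no hydrogen on C1 or on either oxygen atom, and the neutral thiol has H4 as the one hydrogen on its sulfur atom. On the product side, the new bond C1-S4 links the two molecules and makes S4 the sulfur atom of a sulfide. S4-H4 breaks, and the new bond O8-H4 turns the terminal oxygen atom into the end of a hydroperoxy group. C1-O9 drops to a single bond. C1 is then a saturated carbon that bears a sulfur atom and an oxygen atom on the same centre and carries no hydrogen. Neither formal charge remains in the product.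

Each reaction energy is the difference between the separate, relaxed molecules of the two sides: what the product side has, less what the reactant side has; throughout this class two molecules become one; geometries, harmonic frequencies and energies are all computed at B3LYP-D3(BJ)/def2-SVP in the gas phase; free energies are for ideal gases at 298.15 K, each species at 1 atm; the entropy term of a correction is minus that temperature times the change of entropy, so a loss of entropy gives it a plus sign. A correction of +17.6 kcal/mol leads from this step's reaction energy of -41.9 kcal/mol in electronic energy to -24.3 kcal/mol in free energy. Two molecules end as one, so free motion has turned into vibration: the entropy term alone comes to +13.7 kcal/mol; zero-point energy and thermal enthalpy make up the other +3.9 kcal/mol of the correction. Over 30,148 computed steps of every class in which two molecules become one (up to 28 non-hydrogen atoms), the median of the corrections is +18.1 kcal/mol and four in five fall between +16.0 kcal/mol and +19.8 kcal/mol; for a similar step of a class not counted here the rule by the count of molecules says: add 18.1 kcal/mol to its electronic reaction energy; margin 2.1 kcal/mol. That count is mostly of cycloadditions, though, and a whole class of any kind can lie outside its margin, often at about 15 kcal/mol. Narrowed to this class (92 counted steps) the median correction is +17.8 kcal/mol and four in five fall between +17.0 kcal/mol and +19.1 kcal/mol; the step told here stands inside that range. The class's own rule puts the reaction energy in free energy of a further step of the class at its electronic reaction energy plus 17.8 kcal/mol, margin 1.3 kcal/mol, the greatest distance from the median inside that range; at least four in five of the counted steps lie within it; what the margin covers is the correction's spread, not the error of a reaction energy. This step by the count of molecules: -23.8 kcal/mol, against -24.3 kcal/mol from the calculation, a gap of 0.5 kcal/mol, inside the count's margin of 2.1 kcal/mol. With the class's median instead, -41.9 kcal/mol plus 17.8 kcal/mol makes -24.1 kcal/mol, 0.2 kcal/mol away from the computed -24.3 kcal/mol, inside the class's margin of 1.3 kcal/mol; on this step the class's rule is the closer of the two.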